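In the reaction `COC[C:5]1=[CH:7][CH:3]=[CH:4][C@@H:2]1[B:9](OC)OC>>COC[C@@:5]1([B:9](OC)OC)[CH:7]=[CH:3][CH:4]=[CH:2]1`, the bond B9-C5 has to form and the bond B9-C2 has to break. As drawn, from left to right, this step is a [1,5]-sigmatropic shift of a boryl group around a cyclopentadiene ring. The reactant has a five-membered carbon ring, in which C2 is joined to C4 and C5, C4 to C3, and C3 to C7, and C7 closes back to C5. C2 is the one saturated ring atom: it carries a hydrogen and the boron atom B9, which in turn bears two methoxy groups. C5 holds a methoxymethyl group and is doubly bonded to C7. Another ring double bond joins C3 and C4. On the way to the product, C5-C7 drops to a single bond and C3-C4 drops to a single bond. C2-C4 rises to a double bond and C7-C3 rises to a double bond. C5 is now the saturated ring atom, bearing both the boryl group and the methoxymethyl group, and C2 bears a hydrogen as its one substituent. On geometries from B3LYP-D3(BJ)/def2-SVP throughout: electronic energies in the gas phase, with barriers from the reactant at its lowest located minimum. The barrier of this step: 17.9 kcal/mol at B3LYP-D3(BJ)/def2-SVP; 17.5 kcal/mol at ωB97M-V/def2-TZVP; the move, -0.4 kcal/mol. The 61 steps of its class computed alike show -1.1 kcal/mol in the median for that change, eight of ten between -2.2 kcal/mol and -0.4 kcal/mol: this step lies at the upper edge of that span. For a next step of this class computed alike, add the class's median to its barrier at B3LYP-D3(BJ)/def2-SVP and allow 1.1 kcal/mol either way for the barrier at ωB97M-V/def2-TZVP: the sum lay that near in eight of ten or more of the steps counted. Left as it stands, this step's 17.9 kcal/mol at B3LYP-D3(BJ)/def2-SVP lies 0.4 kcal/mol from its barrier at ωB97M-V/def2-TZVP; once the median is added the distance is 0.7 kcal/mol (the sum: 16.8 kcal/mol): within the allowance; on this step the median added makes the miss larger, not smaller. This step is one of the 61 steps counted.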